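`c1cc([C@@H:9]([F:2])[CH2:6][SiH3:3])ccn1>>[F:2][SiH3:3].c1cc([CH:9]=[CH2:6])ccn1`

`FC(F)(F)c1ccc([C@H:9]([F:2])[CH2:6][SiH3:3])cc1>>[F:2][SiH3:3].FC(F)(F)c1ccc([CH:9]=[CH2:6])cc1`

As drawn, from left to right, either reaction is a four-centre beta-elimination of a 2-substituted ethylsilane.

Apart from the opposite configurations drawn at C9, which do not affect the barriers, one thing differs between the two drawings: the aryl group on C9. In the 4-pyridyl member it is a pyridine ring, joined to C9 through the ring carbon opposite the ring nitrogen. In the 4-(trifluoromethyl)phenyl member it is a benzene ring with a trifluoromethyl group on the ring carbon opposite the point of attachment. Note for later: the changed group sits directly on C9, an atom that loses a bond, while the ring nitrogen and the trifluoromethyl group lie across the ring from C9.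

The rest of each reactant is the same. C9 carries F2, the aryl group and one hydrogen. C6 is a methylene carbon between C9 and Si3, and Si3 is a silyl silicon with three hydrogens. The reacting atoms are F2, C9, C6 and Si3.

In both reactions, Si3-F2 forms, and Si3-C6 and C9-F2 break. C6-C9 rises to a double bond. One product is fluorosilane, with F2 on Si3, identical for both members. The other is an alkene: a vinyl group made of C9 and C6, with the aryl group still on C9.

Both members' barriers are counted from the reactant at its lowest located minimum; each structure is the one optimised in the gas phase, with the solvent model added by a single-point calculation; at 1.0 kcal/mol or less a gap counts as too close to call; the barriers are given in electronic energy, all of them at B3LYP-D3(BJ)/def2-SVP.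

In the gas phase the barrier is 33.5 kcal/mol for the 4-pyridyl member and 32.5 kcal/mol for the 4-(trifluoromethyl)phenyl member, a gap of 1.0 kcal/mol: too close to call.

The 4-pyridyl member's barrier stands at 30.7 kcal/mol and the 4-(trifluoromethyl)phenyl member's at 29.2 kcal/mol in a conductor-like polarizable continuum model of acetonitrile, a gap of 1.5 kcal/mol with the 4-(trifluoromethyl)phenyl member as the lower.

Going from the gas phase to the conductor-like model of acetonitrile, the barrier of the 4-pyridyl member moves by -2.8 kcal/mol, that of the 4-(trifluoromethyl)phenyl member by -3.3 kcal/mol; the gap, the 4-(trifluoromethyl)phenyl member's barrier less the 4-pyridyl member's, goes from -1.0 kcal/mol to -1.5 kcal/mol: a move of 0.5 kcal/mol.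

Among 174 counted pairs that 131 reactions of the class form, a barrier's move has a median size of 2.8 kcal/mol, a gap's move one of 0.9 kcal/mol, and eight of ten gaps move by no more than 2.2 kcal/mol; among the 141 pairs with a called gap in the gas phase the order is the same in the conductor-like model of acetonitrile for 125, the other way round for 3 and too close to call for 13; this pair is among those counted.

When a further pair of the class is taken up, what the gap is in the gas phase serves as the estimate in the conductor-like model of acetonitrile, and eight of ten stay within 2.2 kcal/mol of that; the barriers themselves move at least twice as far: 2.8 kcal/mol in the median against 0.9 kcal/mol; these numbers leave aside how near the continuum model comes to the truth.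

Here the gap moves by 0.5 kcal/mol, which is within the allowance of 2.2 kcal/mol; the order of the two is too close to call in the gas phase and called in the conductor-like model of acetonitrile, with the 4-(trifluoromethyl)phenyl member the lower.

How often such an estimate holds was counted on some computed cases of the class; for further cases it may hold less often.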